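What could the forecaster see, and what not? It saw the drawn structures, the list of bonds that change, and the kind of number that was wanted; it saw nothing that the calculation returned. The open-chain reactant is `C/[C:3](C[CH:9]=[C:4]=O)=[CH:6]\N`, and the bicyclic ketone is `C[C@@:3]12C[C@@H:9]1[C:4](=O)[C@H:6]2N`. Two bonds are new: C3-C9 forms, and C6-C4 forms. A single methylene carbon links C3 to C9, so C3-C9 closes a ring of three atoms. C3, C6, C4 and C9 then make up a ring of four atoms that carries the carbonyl group. The amino group stands on C6 and the methyl group on C3.

Which of the two contacts would be tighter at the saddle point? The forecaster reasoned that C4 would be the electrophilic carbon of the cumulene and that C6 would bring electron density toward it. It reasoned that C3 and C9 would make a mismatched pair and that closing the small ring would add a geometric cost. The forecaster therefore expected C6-C4 to be close to bonding distance and expected C3-C9 to stay long. How far along the path would the saddle point lie? The forecaster argued that the fused small rings would leave little or no driving force, so the transition state should look like the product, a late one. How high would the climb be? The forecaster thought that the cost of the rings, the mismatched polarity and the bending of both unsaturated units out of conjugation should push the barrier well above that of an ordinary ketene cycloaddition.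

What has to be known to test this? The geometry comes to hand at once: the calculation gives C3-C9 at 2.14 Å and C6-C4 at 1.80 Å at the transition state. A distance alone does not tell how much of a bond is there, and for that a convention is needed: the bond orders are of Wiberg's kind, in the IAO basis and the charges are IAO charges, at B3LYP-D3(BJ)/def2-SVP. On that scale the calculation finds that C6-C4 has covered 63% of the way to its product bond order at the transition state, and that C3-C9 has covered 28% of the way to its product bond order. For the pair as a whole, the two forming bonds have made 45% of their change in bond order on average. What does the motion over the saddle consist of? The calculation gives a single imaginary frequency of 421i cm-1, and of the stretching of the two forming bonds in the imaginary mode, C6-C4 makes up 83%. As to the course of the path, the path has a single stage.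

Then the energies, which need their convention too: energies are given in electronic energy at ωB97M-V/def2-TZVP//B3LYP-D3(BJ)/def2-SVP in the gas phase, unless something else is named, and a barrier is counted from the minimum at the reactant end of the path. For the balance of the step the calculation gives a reaction energy of 4.4 kcal/mol in electronic energy between the minima at the two ends of the path at ωB97M-V/def2-TZVP//B3LYP-D3(BJ)/def2-SVP in the gas phase. How much does the height depend on the functional? By the calculation, on this one geometry the barrier in electronic energy above the minimum at the reactant end of the path in the gas phase comes to 26.4 kcal/mol at B3LYP-D3(BJ)/def2-SVP, 29.1 kcal/mol at M06-2X/def2-TZVP and 27.4 kcal/mol at ωB97M-V/def2-TZVP.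

Now the items in turn. On C6-C4: the blind forecast of 2.00 Å for C6-C4 at the transition state came out 0.20 Å too long. On C3-C9: the forecast of 2.35 Å for C3-C9 came out 0.21 Å too long. On the position of the saddle point: the blind forecast that the transition state would be late does not hold: this is a central transition state. On the height: the blind forecast of 40.0 kcal/mol for the barrier in electronic energy above the minimum at the reactant end of the path at ωB97M-V/def2-TZVP//B3LYP-D3(BJ)/def2-SVP in the gas phase came out 12.6 kcal/mol too high.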